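`[H]/N=[C:3](\N)[N:2](N)[CH2:8][NH:1]O`

To make N1-C3 and to break N2-C3 and C8-N1 in `[H]/N=[C:3](\N)[N:2](N)[CH2:8][NH:1]O>>N[N:2]=[CH2:8].[H]/N=[C:3](\N)[NH:1]O`, what stands at these atoms, what results, and what margin does the barrier of a step of this kind call for?

The steps classed with this one are steps that start from one molecule, taken from a public data set and computed anew; they share one pattern of bonds with it: a carbon-nitrogen bond forms, two carbon-nitrogen bonds break and a carbon-nitrogen single bond becomes a double bond. Of a structure only the changing bonds, and which of them have an atom in common, decide on membership; 10 non-hydrogen atoms is the largest member's size.

The reactant is one open chain. C3 is a carbon with three nitrogen neighbours: it bears an imino group through its double bond, an amino group, and N2. N2 is a nitrogen with three single bonds, to C3, to C8 and to an amino group of its own. C8 is a methylene carbon that bridges N2 and N1. N1 bears one hydrogen and a hydroxy group besides its bond to C8. In the reactant N1 and C3 are unbonded, three bonds apart along the chain, through C8 and N2. At the saddle point the reacting atoms N1, C3, N2 and C8 form a ring of four atoms. In the same step C8-N2 rises to a double bond. Two molecules result. In one, C8 is a methylene end doubly bonded to N2, and N2 now bears C8 and its amino group alone. In the other, C3 bears N1 where it bore N2, and N1 now bears C3, its hydrogen and its hydroxy group.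

Measured from the minimum at the reactant end of the path, the two barriers share one level, B3LYP-D3(BJ)/def2-SVP, which also gave geometries and harmonic frequencies; the gas counts as ideal, 1 atm, 298.15 K; in this class one molecule passes through the saddle point. To reach a free energy of activation the electronic barrier is corrected for zero-point energy, for thermal enthalpy and, through minus the temperature times its change, for entropy. A correction of -2.2 kcal/mol leads from this step's barrier of 54.7 kcal/mol in electronic energy to 52.5 kcal/mol in free energy. Four in five of 156 counted steps of the class show a correction from -3.6 kcal/mol to -0.6 kcal/mol, median -1.9 kcal/mol; this step's correction lies inside that range. To estimate a further step of this class, take 1.9 kcal/mol off its electronic barrier and expect to be within 1.7 kcal/mol, as for at least four in five counted steps. Here: 52.8 kcal/mol with the median correction, 52.5 kcal/mol by the calculation: 0.3 kcal/mol apart, inside the margin.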